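Bonds to make and break in `CC[C:6](=O)[O:2]/[CH:7]=[N:1]/c1ccc(Br)cc1>>CC[C:6](=O)[N:1](c1ccc(Br)cc1)[CH:7]=[O:2]`: N1-C6 forms and O2-C6 breaks. Reading the left side: C6 is the carbonyl carbon of the propanoyl group, and it is tied to O2. O2 in turn is tied to C7, a carbon with one hydrogen, and C7 carries a double bond to N1. N1 bears the bromophenyl ring. On the right side the propanoyl group sits on N1, which now holds three carbons: C6, C7 and the ring carbon. C7 keeps its hydrogen and has become a formyl carbon. So C7-O2 rises to a double bond and C7-N1 drops to a single bond. The step drawn here, read from left to right, is a Mumm rearrangement.

The saddle point and the minima on both sides were optimised at B3LYP-D3(BJ)/def2-SVP, in the gas phase. Every other level in these notes is a single point on those geometries. Open questions for this one saddle point: how far does the barrier differ from level to level? Which way does each shift go? And what does the reaction energy come to at each level?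

Bookkeeping for everything below: unless something else is named, barriers are counted from the reactant at its lowest located minimum and given in electronic energy, in the gas phase, at B3LYP-D3(BJ)/def2-SVP.

Shifts come first. Start with the level that differs in basis set alone: in electronic energy in the gas phase, the change from B3LYP-D3(BJ)/def2-SVP to B3LYP-D3(BJ)/def2-TZVP//B3LYP-D3(BJ)/def2-SVP moves the barrier, counted from the reactant at its lowest located minimum, by 0.6 kcal/mol: the two values count as about the same. Next, a new functional on the basis set of the optimisation: in electronic energy in the gas phase, the change from B3LYP-D3(BJ)/def2-SVP to PBE0-D3(BJ)/def2-SVP//B3LYP-D3(BJ)/def2-SVP moves the barrier, counted from the reactant at its lowest located minimum, by 0.6 kcal/mol: the two values count as about the same. That same functional on the other basis set comes next: in electronic energy in the gas phase, the change from B3LYP-D3(BJ)/def2-SVP to PBE0-D3(BJ)/def2-TZVP//B3LYP-D3(BJ)/def2-SVP moves the barrier, counted from the reactant at its lowest located minimum, by 0.2 kcal/mol: the two values count as about the same. Now a third functional, on that basis set again: in electronic energy in the gas phase, the change from B3LYP-D3(BJ)/def2-SVP to ωB97M-V/def2-TZVP//B3LYP-D3(BJ)/def2-SVP raises the barrier, counted from the reactant at its lowest located minimum, by 2.4 kcal/mol. The remaining level goes back to the basis set of the optimisation with a fourth functional: in electronic energy in the gas phase, the change from B3LYP-D3(BJ)/def2-SVP to ωB97X-D/def2-SVP//B3LYP-D3(BJ)/def2-SVP raises the barrier, counted from the reactant at its lowest located minimum, by 2.8 kcal/mol.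

Now the barriers themselves, with the level of the optimisation at the head of the list: on the geometries optimised at B3LYP-D3(BJ)/def2-SVP, the saddle point's and those of the minima on both sides, the barrier in electronic energy above the reactant at its lowest located minimum in the gas phase comes to 22.1 kcal/mol at B3LYP-D3(BJ)/def2-SVP, 21.5 kcal/mol at B3LYP-D3(BJ)/def2-TZVP, 22.7 kcal/mol at PBE0-D3(BJ)/def2-SVP, 22.3 kcal/mol at PBE0-D3(BJ)/def2-TZVP, 24.5 kcal/mol at ωB97M-V/def2-TZVP and 24.9 kcal/mol at ωB97X-D/def2-SVP.

Then the other end of the path, where the propanoyl group stands on N1 and C7 carries O2 as a formyl group. Where does `CCC(=O)N(C=O)c1ccc(Br)cc1` lie relative to `CCC(=O)O/C=N/c1ccc(Br)cc1`? The calculation assigns the step a reaction energy that comes to -13.1 kcal/mol in electronic energy between the reactant and the product, each at its lowest located minimum at B3LYP-D3(BJ)/def2-SVP in the gas phase. Changing the basis set, the step has a reaction energy that comes to -11.5 kcal/mol in electronic energy between the reactant and the product, each at its lowest located minimum at B3LYP-D3(BJ)/def2-TZVP//B3LYP-D3(BJ)/def2-SVP in the gas phase. The second functional brings a reaction energy that comes to -13.7 kcal/mol in electronic energy between the reactant and the product, each at its lowest located minimum at PBE0-D3(BJ)/def2-SVP//B3LYP-D3(BJ)/def2-SVP in the gas phase. On its other basis set there is a reaction energy that comes to -11.4 kcal/mol in electronic energy between the reactant and the product, each at its lowest located minimum at PBE0-D3(BJ)/def2-TZVP//B3LYP-D3(BJ)/def2-SVP in the gas phase. The third functional gives a reaction energy that comes to -11.5 kcal/mol in electronic energy between the reactant and the product, each at its lowest located minimum at ωB97M-V/def2-TZVP//B3LYP-D3(BJ)/def2-SVP in the gas phase. The list closes with a reaction energy that comes to -14.6 kcal/mol in electronic energy between the reactant and the product, each at its lowest located minimum at ωB97X-D/def2-SVP//B3LYP-D3(BJ)/def2-SVP in the gas phase.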